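`COC(=O)[C@@]1(Br)C[C@@H:6]2[C:5](=O)[O:8][C@H:7]1[CH:9]=[CH:1]2`

The bonds to break are C6-C5 and C7-O8, in the step `COC(=O)[C@@]1(Br)C[C@@H:6]2[C:5](=O)[O:8][C@H:7]1[CH:9]=[CH:1]2>>O=[C:5]=[O:8].COC(=O)[C@@]1(Br)C[CH:6]=[CH:1][CH:9]=[CH:7]1`. As drawn, from left to right, this step is a retro-Diels-Alder loss of carbon dioxide from the bicyclic adduct of a 2-pyrone and an alkene.

Start with the left side. C6 and C7 are the two bridgeheads of the bicycle, and three bridges of two atoms each join them. One bridge is C5 with O8, and C5 also carries a carbonyl oxygen. One is C9 and C1, joined by the double bond. The third is a methylene group, bonded to C6, and the carbon that carries the bromine and the methyl ester group, bonded to C7.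

Breaking C6-C5 and C7-O8 sets C5 and O8 free as carbon dioxide, and O8-C5 rises to a double bond. The carbons that stay make up a ring of six: C6, C1, C9, C7, the carbon with the bromine, and the methylene. In that ring C6-C1 rises to a double bond, C9-C7 rises to a double bond, and C1-C9 drops to a single bond. The bromine and the ester group stay on their carbon.

The drawing says which bonds change. Their order and the height of the climb have to come from the calculation. For the numbers, the level is B3LYP-D3(BJ)/def2-SVP in the gas phase and the energies are given in electronic energy, unless something else is named; a barrier is counted from the minimum at the reactant end of the path. Bond orders are Wiberg bond orders in the IAO basis.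

Now the distances along the path, at C7-O8 and C6-C5. The point at 24% of the stretch of the path in which the bonds change has an electronic energy at B3LYP-D3(BJ)/def2-SVP in the gas phase of 24.5 kcal/mol above the minimum at the reactant end of the path, with 1.58 Å for C6-C5 (bond order 0.86), 1.89 Å for C7-O8 (0.65).

Do C7-O8 and C6-C5 break at once, or one after the other? Along the path C7-O8 changes before C6-C5. C7-O8 reaches half of its change at 39% of the stretch of the path in which the bonds change, and C6-C5 reaches half of its change at 58% of that stretch.

Where does the transition state lie? The transition state comes at 51% of that stretch. How far have the changes come at that saddle point? Judged by how far the bond changes have come at the transition state, 54% on average (under 40% early, over 60% late), the transition state is central; the per cent of the stretch says where it lies on the way, which is another measure.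

How high is the climb? The calculation gives a barrier of 34.5 kcal/mol at B3LYP-D3(BJ)/def2-SVP in the gas phase, in electronic energy, above the minimum at the reactant end of the path, beside a barrier of 41.8 kcal/mol at ωB97M-V/def2-TZVP//B3LYP-D3(BJ)/def2-SVP in the gas phase, in electronic energy, above the minimum at the reactant end of the path.

The atoms to read at the saddle point are again C7 with O8, and C6 with C5. The point at 51% of the stretch of the path in which the bonds change has an electronic energy at B3LYP-D3(BJ)/def2-SVP in the gas phase of 34.5 kcal/mol above the minimum at the reactant end of the path, with 1.81 Å for C6-C5 (bond order 0.57), 2.15 Å for C7-O8 (0.29).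

From the point at 51% of that stretch the energy has 47.3 kcal/mol yet to fall to the minimum at the product end of the path. The step has a -12.8 kcal/mol reaction energy at B3LYP-D3(BJ)/def2-SVP in the gas phase, in electronic energy, between the minima at the two ends of the path.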